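The ring where the bonds change has five atoms, and the drawn reaction names them: `CC(=O)[C:2]#[N+:8][N-:5]C.FC(F)(F)OC[C:7]#[CH:1]>>CC(=O)[c:2]1[n:8][n:5](C)[c:7](COC(F)(F)F)[cH:1]1`. C2, N8 and N5 come from `C[N-:5][N+:8]#[C:2]C(C)=O`; C7 and C1 are the triple-bonded carbons of `[CH:1]#[C:7]COC(F)(F)F`. Reading the labels: C2 carries the acetyl group, N5 the methyl group, C7 a methylene arm ending in the trifluoromethoxy group, and C1 keeps its hydrogen. Two bonds form, C2-C1 and N5-C7, and they close the ring. C2-N8 and C1-C7 are drawn as triple bonds on the left and stand inside the ring on the right.

The step drawn here, read from left to right, is a 1,3-dipolar cycloaddition of a nitrile imine to an alkyne.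

Note to self: this one saddle point has several correct barrier numbers, and I keep mixing them up. How high is it? Which kind of energy am I quoting? From which zero?

Convention for these notes: the level is ωB97M-V/def2-TZVP//B3LYP-D3(BJ)/def2-SVP in the gas phase, the energies are given in electronic energy and a barrier is counted from the separated molecules, unless something else is named. Start with the bare number: the saddle point stands at a barrier that comes to 3.3 kcal/mol above the separated molecules, in electronic energy at ωB97M-V/def2-TZVP//B3LYP-D3(BJ)/def2-SVP in the gas phase. With zero-point energy in, the entry is a barrier that comes to 4.0 kcal/mol above the separated molecules, in electronic energy with zero-point energy at ωB97M-V/def2-TZVP//B3LYP-D3(BJ)/def2-SVP in the gas phase.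

The enthalpy of activation is the heat content of the saddle point minus that of the reactants, with zero-point and thermal motion included. The enthalpy entry is a barrier that comes to 3.7 kcal/mol above the separated molecules, in enthalpy at ωB97M-V/def2-TZVP//B3LYP-D3(BJ)/def2-SVP in the gas phase.

Free energy is the next stop, and the entry there is a barrier that comes to 16.9 kcal/mol above the separated molecules, in free energy (harmonic, 1 atm) at ωB97M-V/def2-TZVP//B3LYP-D3(BJ)/def2-SVP in the gas phase. Changing the treatment of the low modes brings a barrier that comes to 17.7 kcal/mol above the separated molecules, in free energy (low modes after Grimme, 1 atm) at ωB97M-V/def2-TZVP//B3LYP-D3(BJ)/def2-SVP in the gas phase. Moving the standard state, with the harmonic treatment back, brings a barrier that comes to 15.0 kcal/mol above the separated molecules, in free energy (harmonic, 1 M) at ωB97M-V/def2-TZVP//B3LYP-D3(BJ)/def2-SVP in the gas phase. Both switches at once bring a barrier that comes to 15.8 kcal/mol above the separated molecules, in free energy (low modes after Grimme, 1 M) at ωB97M-V/def2-TZVP//B3LYP-D3(BJ)/def2-SVP in the gas phase.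

Up to here every entry counts from the separated molecules. What about the other zero? The two partners form a complex, and that minimum at the reactant end of the path is a starting point of its own. Counted from it, the saddle point carries a barrier that comes to 10.3 kcal/mol above the complex of the two partners, in electronic energy at ωB97M-V/def2-TZVP//B3LYP-D3(BJ)/def2-SVP in the gas phase. The free-energy entry from that zero is a barrier that comes to 10.9 kcal/mol above the complex of the two partners, in free energy (harmonic, 1 atm) at ωB97M-V/def2-TZVP//B3LYP-D3(BJ)/def2-SVP in the gas phase.

How far apart do the two zeros lie? I note this one at the geometry level, on its own. Counted from the complex of the two partners the barrier in electronic energy at B3LYP-D3(BJ)/def2-SVP in the gas phase is 10.7 kcal/mol higher than counted from the separated molecules. Keep basis-set superposition in mind: with a double-zeta basis, partners that sit close use each other's basis functions, so the complex and the saddle point both come out a few kcal/mol too low relative to the separated molecules.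

The path ends at `CC(=O)c1cc(COC(F)(F)F)n(C)n1`, with the five-membered ring closed. The step has a -106.6 kcal/mol reaction energy between the minima at the two ends of the path, in electronic energy at B3LYP-D3(BJ)/def2-SVP in the gas phase. It also has a -111.8 kcal/mol reaction energy between the minima at the two ends of the path, in electronic energy at ωB97M-V/def2-TZVP//B3LYP-D3(BJ)/def2-SVP in the gas phase.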